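`CC(C)(C)[C:5]#[N+:2][N-:3]C.FC(F)[C:1]#[CH:6]`

Two bonds have to be made in this step, C5-C6 and N3-C1, and none has to be broken outright: `CC(C)(C)[C:5]#[N+:2][N-:3]C.FC(F)[C:1]#[CH:6]>>CC(C)(C)[c:5]1[n:2][n:3](C)[c:1](C(F)F)[cH:6]1`.

The step drawn here, read from left to right, is a 1,3-dipolar cycloaddition of a nitrile imine to an alkyne.

The first molecule, `C[N-:3][N+:2]#[C:5]C(C)(C)C`, is a chain of C5, N2 and N3. C5 carries the tert-butyl group and is joined to N2 by a triple bond as drawn; N2 bears the formal positive charge, and N3 bears the formal negative charge and a methyl group. The second molecule, `[CH:6]#[C:1]C(F)F`, has a triple bond between C1 and C6, with the difluoromethyl group on C1 and a hydrogen on C6.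

In the product, `C[n:3]1[n:2][c:5](C(C)(C)C)[cH:6][c:1]1C(F)F`, the atoms C5, N2, N3, C1 and C6 make up a ring of five atoms. C6 stands between C5 and C1, and N2 and N3 form the opposite side of the ring. The methyl group on N3 is thus drawn next to the difluoromethyl group on C1, while the tert-butyl group on C5 is next to N2. The pairs C5, N2 and C1, C6 stay bonded to each other as ring neighbours, and N2 gains no new partner.

Two conventions apply from here on. Unless something else is named, an energy here is an electronic energy at B3LYP-D3(BJ)/def2-SVP in the gas phase and a barrier is counted from the complex of the two partners. In the same way, by bond order is meant the Wiberg bond order in the IAO basis.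

Three matters stay open: where the transition state lies, how high it stands, and how far the forming bonds have come there. The path runs in one stage.

The atoms to look at along this path are C5 and C6 on one side, N3 and C1 on the other. For these two pairs, 2% into the stretch of the path in which the bonds change, the electronic energy at B3LYP-D3(BJ)/def2-SVP in the gas phase stands at 4.1 kcal/mol above the complex of the two partners; C5-C6 is 2.59 Å long (bond order 0.09), N3-C1 is 2.64 Å long (0.08).

Where does the transition state lie? The transition state comes at 20% of the stretch of the path in which the bonds change.

How high does it stand? The climb comes out as a barrier of 5.6 kcal/mol at B3LYP-D3(BJ)/def2-SVP in the gas phase, in electronic energy, above the complex of the two partners. Beside it stands a barrier of 7.5 kcal/mol at ωB97M-V/def2-TZVP//B3LYP-D3(BJ)/def2-SVP in the gas phase, in electronic energy, above the complex of the two partners.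

How much of their change in bond order have the two forming bonds made at that saddle point? The two forming bonds have made 14% of their change in bond order at the transition state, on average: by that measure (under 40% early, over 60% late) it is early; where it lies on the way, in per cent of the stretch, is another measure.

The atoms to look at again are C5 and C6, then N3 and C1. For these pairs, 52% into the stretch of the path in which the bonds change, the electronic energy at B3LYP-D3(BJ)/def2-SVP in the gas phase stands at 11.4 kcal/mol below the complex of the two partners; C5-C6 is 1.89 Å long (bond order 0.74), N3-C1 is 2.11 Å long (0.56).

From the point at 52% of that stretch the energy has 97.1 kcal/mol yet to fall to the minimum at the product end of the path. The step as a whole carries a reaction energy of -108.5 kcal/mol at B3LYP-D3(BJ)/def2-SVP in the gas phase, in electronic energy, between the minima at the two ends of the path.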